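What barrier does the step `CC1=C(C=O)[C@H:8]2[N:6]=[N:5][C@:4]1(C)[N:7]=[N:3]2>>Cc1c(C=O)[cH:8][n:6][n:5][c:4]1C.[N:3]#[N:7]` have from left to right, and how does its transition state look?

The forecaster reasoned that both fragments on the right should be strongly stabilised, and that the step should therefore release a great deal of energy.

Read off the drawing, the reactant is a bicycle with C4 and C8 as its bridgeheads. Three bridges of two atoms each join them: N5 and N6, N3 and N7, and a pair of doubly bonded carbons. Each pair of bridges makes a six-membered ring. C4 carries a methyl group and C8 a hydrogen. In the carbon bridge, the atom joined to C4 carries a second methyl group, and the atom joined to C8 carries the aldehyde group. On the right, N7 and N3 have left as dinitrogen, and a six-membered ring remains that holds C4, N5, N6 and C8 with the two bridge carbons. Two bonds break, C4-N7 and N3-C8.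

As drawn, from left to right, this step is a retro-Diels-Alder loss of dinitrogen from the bicyclic adduct of an azine and an alkyne.

The forecaster concluded that a step with such a driving force should have an early transition state. Such a transition state would show the new triple bond and the new ring only beginning to develop. The forecaster reasoned that a leaving group as stable as dinitrogen should ease the climb to that point. The forecaster judged the two bridgeheads to be unequal. It argued that a quaternary C4 with its methyl group could better carry partial positive or radical character as the bond to N7 loosened. It reasoned that the aldehyde group next to C8 should make any withdrawal of electron density from C8 less favourable. The forecaster expected a longer C4-N7 than N3-C8 at the transition state, with each of the two stretched past its reactant value. The forecaster guessed a figure for the barrier and a length for each of these two bonds.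

The first quantity to settle is the energy of the whole step. For the energies that come next, the setting, unless another is named: electronic energy, ωB97X-D/def2-TZVP//B3LYP-D3(BJ)/def2-SVP, the gas phase, with a barrier measured from the minimum at the reactant end of the path. Between the two ends the calculation places a reaction energy of -61.0 kcal/mol in electronic energy between the minima at the two ends of the path at ωB97X-D/def2-TZVP//B3LYP-D3(BJ)/def2-SVP in the gas phase.

The climb from the reactant to the saddle point is the next question. With the saddle point and the minima on both sides kept as optimised at B3LYP-D3(BJ)/def2-SVP, the barrier in electronic energy above the minimum at the reactant end of the path in the gas phase comes to 1.3 kcal/mol at B3LYP-D3(BJ)/def2-SVP, 1.7 kcal/mol at M06-2X/6-311+G(d,p), 1.7 kcal/mol at M06-2X/def2-TZVP, 2.8 kcal/mol at ωB97X-D/def2-SVP and 2.4 kcal/mol at ωB97X-D/def2-TZVP. The blind forecast of 18.0 kcal/mol for the barrier in electronic energy above the minimum at the reactant end of the path at ωB97X-D/def2-TZVP//B3LYP-D3(BJ)/def2-SVP in the gas phase lies 15.6 kcal/mol over the calculated value.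

Attention now turns to the geometry of that saddle point, beginning with the bond at the methyl-bearing bridgehead. The optimised reactant has a C4-N7 distance of 1.53 Å at the reactant end of the path, and the saddle point has a C4-N7 distance of 1.71 Å at the transition state. The forecast of 2.25 Å for C4-N7 is 0.54 Å longer than the calculated value.

The bond at the other bridgehead comes next. Here the path runs from an N3-C8 distance of 1.52 Å at the reactant end of the path to an N3-C8 distance of 1.67 Å at the transition state. The forecast of 2.05 Å for N3-C8 is 0.38 Å longer than the calculated value. C4-N7 at the transition state, 1.71 Å, is longer than N3-C8, 1.67 Å.

Bond orders are the next measure of how much bonding remains at the saddle point. For this measure, by bond order is meant the Wiberg bond order in the IAO basis, by charge the IAO charge, at B3LYP-D3(BJ)/def2-SVP. The two breaking bonds stand at a C4-N7 bond order of 0.67 at the transition state and an N3-C8 bond order of 0.71. The departing unit has an N7-N3 bond order of 2.21. The remaining ring has a C4-N5 bond order of 1.03, a C8-N6 bond order of 1.05 and an N6-N5 bond order of 1.82.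

How far has each breaking bond come? C4-N7 has made 25% of its change in bond order, and N3-C8 has made 22% of its change in bond order. Along the path C4-N7 and N3-C8 change together, and along the path the bonds change in one stage. The two breaking bonds have made 24% of their change in bond order on average at the transition state. The blind forecast that the transition state would be early holds: the saddle point is early.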